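Student: the same acid can rearrange in two ways here; which bonds does each way change, and how high are the two barriers?

Start with what is drawn. The starting structure is `C[CH:3]([N:9]=[C:7]=O)[C:2](=O)[OH:4]`. The carbon C3 carries four things: a methyl group, the hydrogen H3, the nitrogen N9 of an isocyanate group, and the carboxyl carbon C2. N9 is double-bonded to C7, which carries a terminal oxygen as well. C2 bears a carbonyl oxygen and the hydroxyl oxygen O4. Apart from C3 itself, every atom that takes part in either path sits on C3 or one bond further out.

Now the fork. On path 1 the reaction is `C[CH:3]([N:9]=[C:7]=O)[C:2](=O)[OH:4]>>C/[C:3](=[N:9]/[C:7](=O)[OH:4])[CH:2]=O`. Two bonds form, C2-H3 and C7-O4, and two bonds break, C3-H3 and C2-O4. As drawn, C3-N9 rises to a double bond and C7-N9 drops to a single bond. The carboxyl carbon ends as an aldehyde carbon, and C7 ends with the hydroxyl group on it. The reacting atoms form a ring of six atoms at the transition state.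

On path 2 the reaction is `C[CH:3]([N:9]=[C:7]=O)[C:2](=O)O>>C[CH:3]1[C:7](=O)[N:9]1[C:2](=O)O`. Here C3-C7 forms and C2-N9 forms, while C3-C2 breaks. The product holds a three-membered ring made of C3, C7 and N9, with the carboxyl group now on nitrogen. At the transition state the reacting atoms form a ring of four atoms.

Before any number, here is how somebody would reason who saw the structures alone. The forecaster reasoned that on path 1 only a hydrogen and an oxygen move. It reasoned that the isocyanate carbon should welcome an incoming oxygen, and that nitrogen could take up the charge. The forecaster thought a hydrogen shift between neighbouring carbons should need little reorganising. For path 2 the forecaster argued that an unactivated carbon-carbon single bond would have to be cleaved, and that the small ring with its carbonyl group would add to the price already at the transition state. The forecaster expected that path 1 would have the lower barrier by a clear margin.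

A word on conventions: energies are given in electronic energy at ωB97M-V/def2-TZVP//B3LYP-D3(BJ)/def2-SVP in the gas phase, unless something else is named, and a barrier is counted from the minimum at the reactant end of the path. On which barrier lies below the other, the blind forecast that path 1 would have the lower barrier holds: the barrier in electronic energy above the minimum at the reactant end of the path at ωB97M-V/def2-TZVP//B3LYP-D3(BJ)/def2-SVP in the gas phase on path 2, 89.7 kcal/mol, is higher than that on path 1, 75.9 kcal/mol. As to the size of the difference, the blind forecast of 15.0 kcal/mol for the gap by which path 1 would lie below the other, both barriers taken in electronic energy above the minimum at the reactant end of the path at ωB97M-V/def2-TZVP//B3LYP-D3(BJ)/def2-SVP in the gas phase, came out 1.2 kcal/mol too large, which counts as a hit. In the calculation, the barrier in electronic energy above the minimum at the reactant end of the path at ωB97M-V/def2-TZVP//B3LYP-D3(BJ)/def2-SVP in the gas phase of path 2 lies 13.8 kcal/mol above that of path 1. The verdict of the computed barriers is that path 1 is favoured over path 2, of the paths computed. Looking at the far ends of the two paths, the reaction energy in electronic energy between the minima at the two ends of the path at ωB97M-V/def2-TZVP//B3LYP-D3(BJ)/def2-SVP in the gas phase on path 1, 18.6 kcal/mol, is lower than that on path 2, 31.5 kcal/mol.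

Next, what the two transition states look like from inside. For that, by bond order is meant the Wiberg bond order in the IAO basis, by charge the IAO charge, at B3LYP-D3(BJ)/def2-SVP. In terms of position along the path, the transition state is central in both paths.

Take the hydrogen of path 1. The bond orders say that C3-H3 has covered 87% of the way to its product bond order at the transition state of path 1, and C2-H3 has covered 80% of the way to its product bond order. Now the oxygen: C2-O4 has covered 33% of the way to its product bond order, and C7-O4 has covered 20% of the way to its product bond order. Setting hydrogen against oxygen, at the transition state of path 1, C2-H3 is further along than C2-O4, and at the transition state of path 1, C7-O4 is less advanced than C3-H3.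

Turn to path 2 and its three bonds. There C3-C7 has covered 76% of the way to its product bond order at the transition state of path 2, C2-N9 has covered 55% of the way to its product bond order, and C3-C2 has covered 42% of the way to its product bond order. For the ring-closing bond against the one that breaks, at the transition state of path 2, C3-C2 is less advanced than C3-C7.

One atom that takes on a new bond in both paths is the isocyanate carbon. For its charge the computed values show that the charge on C7 at the transition state of path 1, 0.58 e, is more positive than that at the transition state of path 2, 0.45 e. Does the charge on C7 at the transition state go along with the barrier in this pair? In this pair the lower barrier in electronic energy above the minimum at the reactant end of the path at ωB97M-V/def2-TZVP//B3LYP-D3(BJ)/def2-SVP in the gas phase goes with the more positive charge on C7 at the transition state.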